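`[CH2:5]=[N+:8]=[N-:1].FC(F)[C:2]#[CH:7]>>FC(F)[C:2]1=[CH:7][N:1]=[N:8][CH2:5]1`

`C[Si](C)(C)[CH:5]=[N+:8]=[N-:1].FC(F)[C:2]#[CH:7]>>C[Si](C)(C)[C@@H:5]1[N:8]=[N:1][CH:7]=[C:2]1C(F)F`

Each of the two reactions drawn here, read from left to right, is a 1,3-dipolar cycloaddition of a diazo compound to an alkyne.

The single change between the two structures is one group on C5: a hydrogen atom in the diazo compound of the hydrogen member, and a trimethylsilyl group, bonded through silicon, in that of the trimethylsilyl member. The other substituent on C5 is a hydrogen atom in both. Each diazo compound has the chain C5, N8, N1, with a positive formal charge on N8 and a negative one on N1. The partner in both reactions is a terminal alkyne, whose C2 carries a difluoromethyl group and whose C7 carries a hydrogen atom. Two bonds form in each reaction: C5-C2 and N1-C7. No atom pair is drawn as parting completely; C5-N8 drops to a single bond, and C2-C7 drops to a double bond. N8-N1 is drawn double on both sides. C5 is one end of the new bond C5-C2, so the changed group stands directly on an atom that gains a bond. The products are neutral five-membered rings of C5, N8, N1, C7 and C2, with the difluoromethyl group on C2. In the product of the hydrogen member, C5 is a ring methylene; in the product of the trimethylsilyl member, C5 bears the trimethylsilyl group and one hydrogen atom, and is a stereocentre drawn in a single configuration.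

Which barrier is the lower is said only for gaps over 1.0 kcal/mol; all barriers here are electronic energies in the gas phase; a barrier means, for both members, the height above the separated molecules; both levels use one set of geometries, optimised at B3LYP-D3(BJ)/def2-SVP.

At B3LYP-D3(BJ)/def2-SVP the barrier is 7.1 kcal/mol for the hydrogen member and 5.3 kcal/mol for the trimethylsilyl member; the gap is 1.8 kcal/mol, and the lower barrier is the trimethylsilyl member's.

At ωB97M-V/def2-TZVP one finds a barrier of 10.7 kcal/mol for the hydrogen member and of 11.8 kcal/mol for the trimethylsilyl member, a gap of 1.1 kcal/mol with the hydrogen member as the lower.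

From B3LYP-D3(BJ)/def2-SVP to ωB97M-V/def2-TZVP the hydrogen member's barrier moves by +3.6 kcal/mol and the trimethylsilyl member's by +6.5 kcal/mol; taken as the trimethylsilyl member's barrier less the hydrogen member's, the gap is -1.8 kcal/mol at B3LYP-D3(BJ)/def2-SVP and +1.1 kcal/mol at ωB97M-V/def2-TZVP, a move of 2.9 kcal/mol.

For the 327 pairs counted in this class, which 313 reactions make up, barriers move by 3.5 kcal/mol in the median, gaps by 0.4 kcal/mol, each taken without its sign; in eight of ten pairs the gap moves by 1.1 kcal/mol at most; 226 of the pairs have a gap that is called at B3LYP-D3(BJ)/def2-SVP: at ωB97M-V/def2-TZVP the order is kept in 209 of these, turned round in 4 and too close to call in 13; this pair is among those counted.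

When a further pair of the class is taken up, take the gap at B3LYP-D3(BJ)/def2-SVP as the estimate of the gap at ωB97M-V/def2-TZVP, usually to within 1.1 kcal/mol; a barrier by itself moves by 3.5 kcal/mol in the median, at least twice as far as a gap (0.4 kcal/mol); what is counted is what the change of level does to a pair's gap, not the error of either level.

This pair's own move of the gap, 2.9 kcal/mol, lies beyond the 1.1 kcal/mol that covers eight cases of ten; and the order is turned round: the lower barrier is the trimethylsilyl member's at B3LYP-D3(BJ)/def2-SVP and the hydrogen member's at ωB97M-V/def2-TZVP.

How often such an estimate holds was counted on some computed cases of the class; for further cases it may hold less often.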